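`Cc1cc(=O)n2c(C[C:1](c3ccccc3)=[O:6])nnc2[nH]1.[RuH:3]<-1<-2<-3<-4<-5<-6(<-[cH]7[c]1([cH]2[c]3([cH]4[c]57C)C)C)[N](CC[NH2:4]6)S(=O)(c1ccc(cc1)C)=O`

A: Both sides of this step keep the fused triazolopyrimidinone with its methyl group, the methylene group joining it to C1, and the phenyl group on C1.

B: The metal also keeps its ring ligand and its chelating diamine, whose other nitrogen bears the tosyl group. Here is the step, from ketone and ruthenium hydride to secondary alcohol and ruthenium amide: `Cc1cc(=O)n2c(C[C:1](c3ccccc3)=[O:6])nnc2[nH]1.[RuH:3]<-1<-2<-3<-4<-5<-6(<-[cH]7[c]1([cH]2[c]3([cH]4[c]57C)C)C)[N](CC[NH2:4]6)S(=O)(c1ccc(cc1)C)=O>>Cc1cc(=O)n2c(C[C@@H:1](c3ccccc3)[OH:6])nnc2[nH]1.[Ru:3]<-1<-2<-3<-4<-56([NH:4]CC[N]6S(=O)(c6ccc(C)cc6)=O)<-[cH]6[c]5(C)[cH]1[c]4([cH]2[c]36C)C`.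

A: What sits on the metal?

B: At the start Ru3 holds mesitylene and a tosylated ethylenediamine. Ru3 also holds H3, and N4 of the diamine holds H4.

A: And what happens to the ketone, with O6 as its oxygen on C1?

B: As drawn, the step is a transfer of two hydrogens, one from ruthenium and one from nitrogen, to a carbonyl group. As the drawing has it, C1-H3 and O6-H4 form, and Ru3-H3 and N4-H4 break. The two drawn molecules form a single complex at the start and at the end.

A: What was the method?

B: The energies and geometries were taken from a neural network potential named OrbMol v2.

A: And the forecast?

B: The forecaster was given the structures, the type of step, the method and a remark on the start, and no number. The forecaster judged the metal an electron-rich hydride whose ligands held a polarised pair, hydridic H3 on Ru3 and acidic H4 on N4. It reasoned that the tosyl group withdrew charge, making the metal slightly less hydridic while stabilising the amido product. It expected the ketone, activated by the electron-poor heteroaromatic methylene group, to accept hydride readily at a concerted but asynchronous outer-sphere saddle point, with O6 hydrogen-bonded to H4 and H3 moving ahead of the proton. It judged the barrier modest when counted from a hydrogen-bonded minimum, though raised by the lost contact between aryl group and mesitylene and by lost conjugation at C1. It reasoned that forming the alcohol roughly offset the cost of making the amido metal, with a hydrogen bond to the amido site tipping the balance slightly downhill. It expected a fairly early to central saddle point, with Ru3-H3 stretched only modestly and C1-H3 still long.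

A: What did the calculation find at the top?

B: C1-H3 measures 1.23 Å at the top, and Ru3-H3 reads 1.95 Å at the top. O6-H4 measures 1.44 Å at the top, and at the top N4-H4 stands at 1.11 Å. At the top O6-C1 stands at 1.32 Å, and Ru3-N4 measures 2.10 Å at the top. The angle Ru3-H3-C1 is 153° at the top, and the angle N4-H4-O6 measures 166° at the top. The hydride still bridges metal and carbon at the saddle point, nearer to carbon, while the proton is on the move.

A: How does the ketone sit against the metal?

B: The aromatic ring on C1 points away from the ring ligand of Ru3, and the opposite arrangement was not computed.

A: And the other geometries?

B: No bond lengths are given for the start and the end, as too few were checked.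

A: How did the forecast distances fare?

B: The guess for C1-H3 at the transition state, 1.60 Å, was 0.37 Å too long, and the guess of 1.75 Å for Ru3-H3 at the transition state proved 0.20 Å too short.

A: What is the route between the ends?

B: The path runs through to the alcohol, and it is less sure that no ion pair, with the hydride alone moved, lies on the way behind a saddle point of its own.

A: And the energies?

B: OrbMol v2 approximates ωB97M-V/def2-TZVPD, and a small network trained at that level on like steps corrected its electronic energies. Electronic energies contain no zero-point energy, and a hydrogen moves in this step. Numbers mean gas-phase electronic energy, counted from the starting form. The step demands a climb of 17.7 kcal/mol to the saddle point. The barrier starts from one conformer and arrangement of the partners, and a lower one may exist.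

A: And the finish?

B: The step ends 2.6 kcal/mol above its start, which leaves a return barrier of 15.1 kcal/mol.

A: How did the forecast energies fare?

B: On the barrier the forecaster gave 10.0 kcal/mol, which is 7.7 kcal/mol too low. On end minus start the forecaster named -2.0 kcal/mol, which is 4.6 kcal/mol too low.

A: What lies beyond this step?

B: The remaining steps of the cycle were left out.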